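`C/[N+:4]([CH2-:9])=[CH:6]\C#N.CC(=O)[C:7](C)=[CH2:5]>>CC(=O)[C@:7]1(C)[C@H:6](C#N)[N:4](C)[CH2:9][CH2:5]1`

`C/[N+:4]([CH2-:9])=[CH:6]\C#N.C[C:7](C=O)=[CH2:5]>>C[N:4]1[CH2:9][CH2:5][C@@:7](C)(C=O)[C@H:6]1C#N`

One class holds both reactions shown: taken from left to right as drawn, either one is a 1,3-dipolar cycloaddition of an azomethine ylide to an alkene.

The acetyl member and the formyl member start from the same azomethine ylide on the left-hand side: a methylene end, C9, carrying the negative charge, is bonded to the positively charged N4, and N4 is double-bonded to C6, which bears the cyano group. The other molecule on the left-hand side of each member is an alkene, with a methylene end, C5, double-bonded to C7, and C7 bears a methyl group and a carbonyl group. On the right-hand side of each member stands one neutral molecule with a five-membered ring made of N4, C9, C5, C7 and C6. Two new bonds close that ring in both members: C6-C7 forms and C9-C5 forms. C7-C5 drops to a single bond. The ylide's carbon-nitrogen double bond is now a single bond, and the two formal charges are gone. The one group that changes is the carbonyl group on C7: an acetyl group in the acetyl member, a formyl group in the formyl member. It sits directly on an atom whose bonds change, on the alkene carbon on the left-hand side and on the ring carbon bonded to C6 and C5 on the right-hand side.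

Gas phase and electronic energy are common to the four reaction energies; the four numbers rest on the structures optimised at B3LYP-D3(BJ)/def2-SVP; right-hand side less left-hand side, taken between the separate, relaxed molecules of the two sides: that is either member's reaction energy; lower means more negative or less positive, and a lower member is named only where the two differ by more than 1.0 kcal/mol.

The acetyl member has a reaction energy of -53.1 kcal/mol at B3LYP-D3(BJ)/def2-SVP, the formyl member one of -51.0 kcal/mol: the acetyl member is lower in reaction energy by 2.1 kcal/mol.

Taken at B3LYP-D3(BJ)/def2-TZVP, the reaction energy is -46.1 kcal/mol in the acetyl member's case and -44.3 kcal/mol in the formyl member's, so that the acetyl member lies 1.8 kcal/mol lower.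

The difference, the formyl member's reaction energy less the acetyl member's, is what a formal exchange would cost or give: the formyl member's reaction forwards together with the acetyl member's backwards.

Between B3LYP-D3(BJ)/def2-SVP and B3LYP-D3(BJ)/def2-TZVP the shifts in reaction energy are +7.0 kcal/mol for the acetyl member, +6.7 kcal/mol for the formyl member; the difference reads +2.1 kcal/mol at B3LYP-D3(BJ)/def2-SVP and +1.8 kcal/mol at B3LYP-D3(BJ)/def2-TZVP and so changes by 0.3 kcal/mol.

In this class, where 603 pairs of 487 reactions are counted, a reaction energy shifts by 6.9 kcal/mol in the median, a difference by 0.5 kcal/mol (sizes only); eight in ten differences change by 1.1 kcal/mol at most; of 488 pairs with a lower member at B3LYP-D3(BJ)/def2-SVP, that member is still the lower at B3LYP-D3(BJ)/def2-TZVP in 441, the other one in none, and the call is too close in 47; this pair is one of the pairs counted for the class.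

If a further pair from the class is to be judged, carry the difference at B3LYP-D3(BJ)/def2-SVP over unchanged; eight times out of ten the difference at B3LYP-D3(BJ)/def2-TZVP lies within 1.1 kcal/mol of that; the lower member stays the lower in 441 of 488 pairs that can be ranked; one reaction energy alone shifts by 6.9 kcal/mol in the median, at least double the 0.5 kcal/mol of a difference; agreement between the two settings is counted; the accuracy of either level is a separate matter.

This pair's own difference changes by 0.3 kcal/mol between the two settings, within the rule's 1.1 kcal/mol; at B3LYP-D3(BJ)/def2-SVP as at B3LYP-D3(BJ)/def2-TZVP, the lower reaction energy belongs to the acetyl member.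

How often such an estimate holds was counted on some computed cases of the class; for further cases it may hold less often.

On the same geometries the more reliable ωB97M-V/def2-TZVP gives reaction energies of -61.1 kcal/mol for the acetyl member and -59.4 kcal/mol for the formyl member.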